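The case is the step `O[c:8]1[cH:7][cH:3][c:1]([O:9][CH2:12][CH:13]=[CH2:6])[cH:11][cH:5]1>>O[C:8]1=[CH:7][C@H:3]([CH2:6][CH:13]=[CH2:12])[C:1](=[O:9])[CH:11]=[CH:5]1`, and the groups on and next to its reacting atoms can be read straight from the drawing. The reactant has a six-membered carbon ring of the benzene type with two oxygen substituents in a para relationship: a hydroxyl group on C8 and an allyl ether on C1. The ether oxygen O9 joins C1 to the methylene carbon C12. C12 is bonded to C13, and C13 carries the terminal methylene carbon C6 through a double bond. The ring neighbours of C1 are C3 and C11, each with one hydrogen. C7 stands between C3 and C8, and C5 stands between C11 and C8.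

The product side shows where the allyl chain ends up. C3 keeps its hydrogen and now also bears the chain, attached through C6. The chain is therefore turned end for end: C6 is its methylene carbon on the ring, C13 remains its middle carbon, and C12 is its new terminal methylene carbon. O9 has become a carbonyl oxygen on C1, and the ring is now a cyclohexadienone with C3 as a stereocentre. The hydroxyl group remains on C8, now as part of an enol.

One carbon-carbon bond forms, C3-C6, and one carbon-oxygen bond breaks, O9-C12. C1-O9 rises to a double bond, C12-C13 rises to a double bond, and C13-C6 drops to a single bond. Within the ring, C3-C1, C3-C7, C1-C11 and C5-C8 each drop to a single bond, while C7-C8 and C5-C11 each rise to a double bond. At the saddle point, C3, C1, O9, C12, C13 and C6 form a six-membered ring with the shape of a chair. The bonds C3-C7, C1-C11, C5-C8, C7-C8 and C5-C11 lie outside that ring, so the change in bonding reaches beyond the ring of the reacting atoms.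

Energies are electronic, at B3LYP-D3(BJ)/def2-SVP; the barrier is counted from the minimum at the reactant end of the path; each number in a solvent rests on single points at the gas-phase geometries and is set against the gas phase; 0.5 kcal/mol or less counts as about the same. The calculation finds a barrier of 32.7 kcal/mol in the gas phase. In acetonitrile the conductor-like model lowers the barrier by 1.6 kcal/mol and SMD lowers it by 1.0 kcal/mol. In toluene the conductor-like model lowers the barrier by 0.8 kcal/mol and SMD lowers it by 0.6 kcal/mol. Of the two solvents in the conductor-like model, acetonitrile gives the lower barrier, by 0.8 kcal/mol. Charges are IAO charges. The labelled atoms are the ring carbons C1, C3, C5, C7, C8 and C11, the ether oxygen O9 and the allyl carbons C12, C13 and C6, and at them C3-C6 forms, O9-C12 breaks, and C1-O9, C12-C13, C3-C1, C13-C6, C3-C7, C1-C11, C5-C8, C7-C8 and C5-C11 change in order. Signs aside, the labelled atoms bear 0.25 e more charge at the transition state than at the reactant end of the path. Of every 100 of the 2,962 steps computed alike whose labelled atoms bear over 0.10 e more charge, signs aside, at the transition state, acetonitrile in the conductor-like model lowers the barrier in 71, leaves it about the same in 20 and raises it in 9: this step is one of the 71 with the lower barrier; in SMD acetonitrile lowers this step's barrier.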